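In `CN[C:3]1([NH:5]C)[CH2:9][CH:7]1O`, C3 of the three-membered carbon ring carries two methylamino groups, its neighbour C7 carries a hydroxyl group and one hydrogen, and C9 is a plain methylene; the other side of the arrow is `CN[C:3](=[CH2:9])[CH:7](O)[NH:5]C`. A carbon-nitrogen bond forms, a carbon-carbon bond breaks, a carbon-nitrogen bond breaks and a carbon-carbon single bond becomes a double bond: this step and the other members of its class, steps that start from one molecule, taken from two public data sets and computed anew, share this pattern of bonds. The sorting looks at the changing bonds and at which of them share an atom, at nothing beyond in the molecule; the members hold up to 10 non-hydrogen atoms. The two nitrogens on C3 are drawn alike, each with one methyl group and one hydrogen, and the one that takes part carries the label N5. No formal charge stands on either side of the arrow. This nitrogen changes carbons: N5-C3 breaks and C7-N5 forms, which moves the group from the ring carbon holding both nitrogens onto the ring carbon holding the hydroxyl group. Of the three ring bonds, C7-C9 is the one that breaks, so the ring opens in the same step. C3-C9 rises to a double bond, and C9 becomes the methylene end of an open chain. On the product side, C3 bears one methylamino group beside that double bond, while C7 bears the hydroxyl group, N5 and one hydrogen, so oxygen and nitrogen now share one carbon. Barriers from the minimum at the reactant end of the path, in electronic energy, in the gas phase, on geometries optimised at B3LYP-D3(BJ)/def2-SVP. At B3LYP/def2-SVP this step's barrier is 63.5 kcal/mol, at B3LYP-D3(BJ)/def2-SVP 62.9 kcal/mol: a move by -0.6 kcal/mol. The 419 steps of its class computed alike show -0.5 kcal/mol in the median for that change, eight of ten between -1.5 kcal/mol and +0.1 kcal/mol: this step lies inside that span. The class's median move is small, -0.5 kcal/mol, so it is the allowance that counts; for a next step of this class computed alike, add the class's median to its barrier at B3LYP/def2-SVP and allow 1.0 kcal/mol either way for the barrier at B3LYP-D3(BJ)/def2-SVP: eight of ten or more of the counted steps lay inside. Taken as it is, this step's barrier at B3LYP/def2-SVP misses the one at B3LYP-D3(BJ)/def2-SVP by 0.6 kcal/mol; with the median added it reads 63.0 kcal/mol and misses by 0.1 kcal/mol: within the allowance. The 419 steps counted include this step.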